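The alkene `COC(=O)O[CH:5]=[C:1](C)C` carries two methyl groups on C1, while C5 bears one hydrogen and the oxygen of a methyl carbonate group. In `[N-:6]=[N+:4]=[O:8]`, O8 stands at one end, N6 at the other and N4 in the middle. The reaction as drawn is `[N-:6]=[N+:4]=[O:8].COC(=O)O[CH:5]=[C:1](C)C>>COC(=O)O[C@H:5]1[O:8][N:4]=[N:6][C:1]1(C)C`.

The step drawn here, read from left to right, is a 1,3-dipolar cycloaddition of nitrous oxide to an alkene.

What does the drawing settle? Two bonds form, O8-C5 and N6-C1. In the product, a ring of five atoms closes through C5, O8, N4, N6 and C1. The drawing gives no height for the climb, and no energy for the product. What would a forecaster with only these structures say? The forecaster reasoned that nitrous oxide would be a sluggish partner, since it would have to bend away from its linear shape. It expected the bending to cost the dipole stabilisation. The forecaster expected the carbonate oxygen to ease the climb compared with a plain alkene. As for the product, the forecaster reasoned that turning a pi bond and a weakened dipole into two new sigma bonds should release energy. It expected the lost stabilisation of the dipole to temper that gain.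

What has to be fixed before any height means anything? The setting, unless another is named: electronic energy, ωB97M-V/def2-TZVP//B3LYP-D3(BJ)/def2-SVP, the gas phase, with a barrier measured from the separated molecules. How high, then, is the saddle point? The calculation finds a 29.6 kcal/mol barrier at ωB97M-V/def2-TZVP//B3LYP-D3(BJ)/def2-SVP in the gas phase, in electronic energy, above the separated molecules. The blind forecast of 23.0 kcal/mol for the barrier in electronic energy above the separated molecules at ωB97M-V/def2-TZVP//B3LYP-D3(BJ)/def2-SVP in the gas phase turned out 6.6 kcal/mol too low.

Which other barriers belong to the same saddle point? With zero-point energy counted, the climb comes out as a 30.5 kcal/mol barrier at ωB97M-V/def2-TZVP//B3LYP-D3(BJ)/def2-SVP in the gas phase, in electronic energy with zero-point energy, above the separated molecules. The enthalpy of activation is the difference in enthalpy between the saddle point and the separated molecules: electronic energy plus zero-point and thermal energy, with the pressure-volume term. Next stands a 29.6 kcal/mol barrier at ωB97M-V/def2-TZVP//B3LYP-D3(BJ)/def2-SVP in the gas phase, in enthalpy, above the separated molecules.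

What does free energy say? Harmonic vibrations put the saddle point at a 41.9 kcal/mol barrier at ωB97M-V/def2-TZVP//B3LYP-D3(BJ)/def2-SVP in the gas phase, in free energy (harmonic, 1 atm), above the separated molecules. The barrier, counted from the separated molecules, rises by 12.3 kcal/mol when free energy (harmonic, 1 atm) takes the place of electronic energy at B3LYP-D3(BJ)/def2-SVP in the gas phase. Does the treatment of the low modes matter? Grimme's treatment brings a 42.1 kcal/mol barrier at ωB97M-V/def2-TZVP//B3LYP-D3(BJ)/def2-SVP in the gas phase, in free energy (low modes after Grimme, 1 atm), above the separated molecules. And what does the standard state change? The harmonic treatment now brings a 40.0 kcal/mol barrier at ωB97M-V/def2-TZVP//B3LYP-D3(BJ)/def2-SVP in the gas phase, in free energy (harmonic, 1 M), above the separated molecules. With the low modes after Grimme, the same standard state brings a 40.2 kcal/mol barrier at ωB97M-V/def2-TZVP//B3LYP-D3(BJ)/def2-SVP in the gas phase, in free energy (low modes after Grimme, 1 M), above the separated molecules.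

Where does the step lead? The path ends with a reaction energy of -13.7 kcal/mol at ωB97M-V/def2-TZVP//B3LYP-D3(BJ)/def2-SVP in the gas phase, in electronic energy, between the minima at the two ends of the path. The same path has a reaction energy of -5.8 kcal/mol at B3LYP-D3(BJ)/def2-SVP in the gas phase, in electronic energy, between the minima at the two ends of the path. The step also has a reaction energy of -17.4 kcal/mol at ωB97M-V/def2-TZVP//B3LYP-D3(BJ)/def2-SVP in the gas phase, in electronic energy, between the separate, relaxed molecules of the two sides. The blind forecast of -24.0 kcal/mol for the reaction energy in electronic energy between the separate, relaxed molecules of the two sides at ωB97M-V/def2-TZVP//B3LYP-D3(BJ)/def2-SVP in the gas phase turned out 6.6 kcal/mol too low.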